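Look at what sits on the reacting atoms in `O=c1o[cH:9][cH:7][cH:5][cH:6]1.C[C:8](C(F)(F)F)=[CH2:1]>>C[C@@:8]1(C(F)(F)F)[C@H:6]2C(=O)O[C@H:9]([CH:7]=[CH:5]2)[CH2:1]1`. On the alkene, C8 carries a methyl group and a trifluoromethyl group, while C1 is a bare methylene end. In the ring, C6 stands next to the carbonyl carbon and C9 next to the ring oxygen. What must change to get you from left to right? C6-C8 and C9-C1 are the two new bonds, C8-C1, C5-C6 and C7-C9 drop to single bonds, and C5-C7 rises to a double bond. As drawn, from left to right, this step is a Diels-Alder reaction of a 2-pyrone with an alkene.

What would you expect of the barrier? The forecaster reasoned that the trifluoromethyl group should activate the alkene only weakly, since it lacks a pi system to conjugate with it. The forecaster judged the methyl group to be mildly donating. The forecaster expected the new quaternary carbon at C8 to raise the barrier somewhat. The pyrone ring would also have to give up some stabilisation in the transition state. On balance the forecaster expected a barrier somewhat above that of a highly activated case.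

And the energy of the whole step? The forecaster reasoned that trading pi bonds for sigma bonds should make it clearly exothermic. The lost delocalisation of the pyrone and the bridged bicyclic frame would temper that gain.

How high does the calculation place the saddle point? The level is ωB97M-V/def2-TZVP//B3LYP-D3(BJ)/def2-SVP in the gas phase, the energies are given in electronic energy and a barrier is counted from the separated molecules, unless something else is named. The saddle point stands at a 20.6 kcal/mol barrier at ωB97M-V/def2-TZVP//B3LYP-D3(BJ)/def2-SVP in the gas phase, in electronic energy, above the separated molecules. The blind forecast of 24.0 kcal/mol for the barrier in electronic energy above the separated molecules at ωB97M-V/def2-TZVP//B3LYP-D3(BJ)/def2-SVP in the gas phase turned out 3.4 kcal/mol too high.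

Now ask where the count starts. Move the zero to the complex and you reach a 26.2 kcal/mol barrier at ωB97M-V/def2-TZVP//B3LYP-D3(BJ)/def2-SVP in the gas phase, in electronic energy, above the complex of the two partners. How far apart do the two zeros lie with the method of the geometries? Counted from the complex of the two partners the barrier in electronic energy at B3LYP-D3(BJ)/def2-SVP in the gas phase is 7.8 kcal/mol higher than counted from the separated molecules. The depth of the complex is no sharp number here: in a double-zeta basis close partners borrow each other's basis functions, and that lowers both the complex and the transition state by a few kcal/mol against the separated molecules.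

Now keep the structures fixed and change the method. What do you get? On the geometries optimised at B3LYP-D3(BJ)/def2-SVP, the saddle point's and those of the minima on both sides, the barrier in electronic energy above the separated molecules in the gas phase comes to 15.7 kcal/mol at B3LYP-D3(BJ)/def2-SVP, 21.3 kcal/mol at B3LYP-D3(BJ)/def2-TZVP, 15.5 kcal/mol at M06-2X/6-31G(d), 23.8 kcal/mol at ωB97X-D/def2-TZVP and 20.6 kcal/mol at ωB97M-V/def2-TZVP. Take the shifts one at a time. Set against B3LYP-D3(BJ)/def2-SVP, B3LYP-D3(BJ)/def2-TZVP//B3LYP-D3(BJ)/def2-SVP raises the barrier, counted from the separated molecules, by 5.6 kcal/mol; both barriers are in electronic energy in the gas phase. Next, set against B3LYP-D3(BJ)/def2-SVP, ωB97X-D/def2-TZVP//B3LYP-D3(BJ)/def2-SVP raises the barrier, counted from the separated molecules, by 8.1 kcal/mol; both barriers are in electronic energy in the gas phase. And the third: set against B3LYP-D3(BJ)/def2-SVP, M06-2X/6-31G(d)//B3LYP-D3(BJ)/def2-SVP moves the barrier, counted from the separated molecules, by 0.2 kcal/mol: the two values count as about the same; both barriers are in electronic energy in the gas phase.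

Where does the step lead? This step closes with a -25.0 kcal/mol reaction energy at ωB97M-V/def2-TZVP//B3LYP-D3(BJ)/def2-SVP in the gas phase, in electronic energy, between the minima at the two ends of the path. Its path also shows a -18.1 kcal/mol reaction energy at B3LYP-D3(BJ)/def2-SVP in the gas phase, in electronic energy, between the minima at the two ends of the path. Its two sides stand at a -30.5 kcal/mol reaction energy at ωB97M-V/def2-TZVP//B3LYP-D3(BJ)/def2-SVP in the gas phase, in electronic energy, between the separate, relaxed molecules of the two sides. The blind forecast of -26.0 kcal/mol for the reaction energy in electronic energy between the separate, relaxed molecules of the two sides at ωB97M-V/def2-TZVP//B3LYP-D3(BJ)/def2-SVP in the gas phase turned out 4.5 kcal/mol too high.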